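On seeing `[H]/N=[C:9](/C)[C@H:6](C)[N:7]=[C:2]=O>>[H]/N=[C:9](/C)[N:7]1[C:2](=O)[C@H:6]1C`, the forecaster thought of an imidoyl group walking from carbon to nitrogen.

The drawing itself is easy to read. On the left of the arrow, C6 carries a hydrogen, a methyl group, the imine carbon C9 and the nitrogen N7. That nitrogen belongs to an isocyanate: N7 is double-bonded to C2, and C2 is double-bonded to an oxygen. C9 carries a methyl group of its own and a double bond to an imine nitrogen bearing hydrogen. On the right of the arrow, C6, N7 and C2 make a three-membered ring, and C2 is now a carbonyl carbon. N7 has three neighbours, namely C6, C2 and C9. C6 has swapped C9 for C2 as a neighbour, while C9 keeps its methyl group and its imine nitrogen. To get there, C6-C2 forms, C9-N7 forms and C6-C9 breaks, and N7-C2 drops to a single bond. That makes two bonds formed and one broken, all within a single drawn step.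

The forecaster judged this shift to be costly, since a three-membered ring would close and the cumulated double bond of the isocyanate would be sacrificed. The step should therefore be uphill overall. The barrier should carry that cost. From that the forecaster inferred a late transition state, one that would resemble the ring-closed product. Both new bonds should then be well on their way to full length. C6-C2 should stand close to a normal single bond. C9-N7 should be longer, because the nitrogen lone pair would still be completing its attack while the departing C6-C9 bond would be largely broken.

Now the height of the climb. Barriers are counted from the minimum at the reactant end of the path; unless something else is named they are given in electronic energy, in the gas phase, at ωB97M-V/def2-TZVP//B3LYP-D3(BJ)/def2-SVP. In the calculation, on the geometries optimised at B3LYP-D3(BJ)/def2-SVP, the saddle point's and those of the minima on both sides, the barrier in electronic energy above the minimum at the reactant end of the path in the gas phase comes to 89.7 kcal/mol at B3LYP-D3(BJ)/def2-SVP, 87.3 kcal/mol at M06-2X/def2-TZVP and 87.5 kcal/mol at ωB97M-V/def2-TZVP. The blind forecast of 48.0 kcal/mol for the barrier in electronic energy above the minimum at the reactant end of the path at ωB97M-V/def2-TZVP//B3LYP-D3(BJ)/def2-SVP in the gas phase was 39.5 kcal/mol too low. For the whole step the calculation also has a 27.5 kcal/mol reaction energy in electronic energy between the minima at the two ends of the path at ωB97M-V/def2-TZVP//B3LYP-D3(BJ)/def2-SVP in the gas phase.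

Next comes the structure at the top of the climb. At the transition state the reacting atoms form a ring of four atoms. The optimised geometry carries a single imaginary frequency of 632i cm-1, and the path runs in one stage.

Take the bond that closes the three-membered ring. The optimised structure has C6-C2 at 1.54 Å at the transition state. The forecast of 1.90 Å for C6-C2 was 0.36 Å too long. Next along this bond comes C6-C2 at 1.49 Å at the product end of the path.

The bond from C9 to the ring nitrogen is the other new one. Here the computed geometry shows C9-N7 at 1.73 Å at the transition state. The forecast of 1.95 Å for C9-N7 was 0.22 Å too long. Then comes C9-N7 at 1.41 Å at the product end of the path. The breaking bond has C6-C9 at 1.54 Å at the reactant end of the path and then C6-C9 at 1.73 Å at the transition state.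

Beyond the lengths there are bond orders and charges to read. The bond orders are of Wiberg's kind, in the IAO basis and the charges are IAO charges, at B3LYP-D3(BJ)/def2-SVP. The isocyanate carbon carries a charge of 0.49 e on C2 at the reactant end of the path and then a charge of 0.43 e on C2 at the transition state. The imine carbon carries a charge of 0.18 e on C9 at the reactant end of the path and then a charge of 0.27 e on C9 at the transition state.

How far has each bond come? The three bonds that form or break show a C6-C2 bond order of 0.75, a C9-N7 bond order of 0.51 and a C6-C9 bond order of 0.59. Inside the old isocyanate unit there is an N7-C2 bond order of 1.38. C6-C2 stands at 82% of its change in bond order, while C9-N7 stands at 49% of its change in bond order. C6-C9 stands at 39% of its change in bond order. The forecaster expected this bond to be largely broken, but it is less far along than that. At the transition state, C6-C2 is further along than C9-N7, and C6-C2 is further along than C6-C9 at the transition state. The motion over the top divides up as well: C6-C2 makes up 23% of the stretching of the three forming and breaking bonds in the imaginary mode, C9-N7 makes up 42% of the stretching of the three forming and breaking bonds in the imaginary mode and C6-C9 makes up 36% of the stretching of the three forming and breaking bonds in the imaginary mode. On average the three forming and breaking bonds stand at 57% of their change in bond order at the transition state. The blind forecast that the transition state would be late does not hold: the transition state is central.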